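I start with what is drawn: `CCC(=O)[C:9](=[CH2:8])[CH2:4][N+:1](C)(C)[O-:5]>>CCC(=O)[C:9]([CH2:8][O:5][N:1](C)C)=[CH2:4]`. N1 carries two methyl groups, the oxide oxygen O5 and C4. C4 is joined to C9, and C9 is double-bonded to C8. C9 also carries the propanoyl group. So O5 and C8 stand at the two ends of one chain. C8-O5 forms. C4-N1 breaks. C9-C4 rises to a double bond, and C8-C9 drops to a single bond.

Now the second member: `[CH2:8]=[C:9](F)[CH2:4][N+:1](C)(C)[O-:5]`. The one change is the group on C9, fluoro in place of propanoyl. C9 is an end of neither the bond that forms nor the bond that breaks. It stands next to both C4 and C8.

What should each group do to the step? The forecaster reasoned that the propanoyl carbonyl would polarise the alkene and leave C8 electrophilic. It reasoned that the carbonyl would also soak up negative charge on the allyl fragment. The forecaster thought that fluorine would push density back through its lone pairs and keep C8 electron rich. It thought that fluorine would offer no extended conjugation. The forecaster concluded that the propanoyl member would have the lower barrier. It also guessed a size for the gap between the two.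

Energies are given in electronic energy at ωB97M-V/def2-TZVP//B3LYP-D3(BJ)/def2-SVP in the gas phase and a barrier is counted from the reactant at its lowest located minimum, unless something else is named. For the two barriers in the calculation, the blind forecast that the propanoyl member would have the lower barrier holds: the barrier in electronic energy above the reactant at its lowest located minimum at ωB97M-V/def2-TZVP//B3LYP-D3(BJ)/def2-SVP in the gas phase for the propanoyl member, 17.3 kcal/mol, is lower than that for the fluoro member, 23.9 kcal/mol. The blind forecast of 3.0 kcal/mol for the gap by which the propanoyl member would lie below the other, both barriers taken in electronic energy above the reactant at its lowest located minimum at ωB97M-V/def2-TZVP//B3LYP-D3(BJ)/def2-SVP in the gas phase, came out 3.6 kcal/mol too small. With fluoro in place of propanoyl at C9, the barrier in electronic energy above the reactant at its lowest located minimum at ωB97M-V/def2-TZVP//B3LYP-D3(BJ)/def2-SVP in the gas phase of the fluoro member lies 6.6 kcal/mol above that of the propanoyl member.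

Now I look at each transition state. The charges are IAO charges and the bond orders are of Wiberg's kind, in the IAO basis, at B3LYP-D3(BJ)/def2-SVP. I take C8-O5 and C4-N1 as a pair. C4-N1 and C8-O5 are about equally far along at the transition state of the propanoyl member. Now fluoro on C9: C4-N1 is further along than C8-O5 at the transition state of the fluoro member. How far have the two bonds come? The two forming and breaking bonds have made 43% of their change in bond order on average at the transition state of the propanoyl member. The two forming and breaking bonds have made 48% of their change in bond order on average at the transition state of the fluoro member. How evenly do they change? The synchronicity at the transition state of the fluoro member, 0.64, is smaller than that at the transition state of the propanoyl member, 0.96. Where on the path do I stand? The transition state is central in both members. Where does the step end in the calculation? The reaction energy in electronic energy between the reactant and the product, each at its lowest located minimum at ωB97M-V/def2-TZVP//B3LYP-D3(BJ)/def2-SVP in the gas phase for the fluoro member, -13.2 kcal/mol, is lower than that for the propanoyl member, -10.6 kcal/mol.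

Now the charges, atom by atom, starting at the oxygen. The charge on O5 at the transition state of the propanoyl member, -0.48 e, is more negative than that at the transition state of the fluoro member, -0.44 e. At nitrogen, the charge on N1 at the transition state of the propanoyl member, 0.17 e, and that at the transition state of the fluoro member, 0.16 e, are about the same. I move on to the two allyl ends. The charge on C4 at the transition state of the propanoyl member, -0.19 e, is more positive than that at the transition state of the fluoro member, -0.31 e. The charge on C8 at the transition state of the propanoyl member, -0.13 e, is more positive than that at the transition state of the fluoro member, -0.25 e.

Does the charge on C8 go along with the barrier here? In this pair the lower barrier in electronic energy above the reactant at its lowest located minimum at ωB97M-V/def2-TZVP//B3LYP-D3(BJ)/def2-SVP in the gas phase goes with the less negative charge on C8 at the transition state.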